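I read the step off the drawing: `C(=C\C(N(Cc1c(C)cccc1)C([C:3](C)=[CH2:9])=O)=O)/c1cc(c(c(OC)c1)OC)OC.[C:1](C)(C)C>>C(/c1cc(c(OC)c(OC)c1)OC)=C\C(N(C([C:3]([CH2:9][C:1](C)(C)C)C)=O)Cc1c(cccc1)C)=O`. C9-C1 has to form. It is the one new bond. No bond breaks. C9-C3 becomes single.

Now the neighbours. C9 is a methylene carbon with two hydrogens. C3 carries a methyl group and a carbonyl group. That carbonyl carbon is joined to a nitrogen, and the nitrogen carries a second carbonyl group and a methylbenzyl group. C1 is the radical carbon of the tert-butyl radical, with three methyl groups on it. In the product C1 has four carbon neighbours, and the radical carbon is C3, next to the carbonyl group.

In kind, the step is an addition of a carbon radical to the unsubstituted end of an alkene that bears a carbonyl group.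

I put down my questions now. How close is C1 to C9 in the transition state? How far has C9-C3 stretched there? How high is the barrier? Where does the step finish?

I want a yardstick for the alkene bond, and the substrate gives one, with a C9-C3 length of 1.33 Å at the path's reactant end. For the new bond and its neighbour, the optimised structure has C9-C1 measuring 2.31 Å at the saddle, beside C9-C3 of length 1.35 Å at the transition state. The finished pair shows a C9-C1 length of 1.55 Å at the path's product end, with C9-C3 measuring 1.49 Å at the path's product end.

I turn to the energies. Here, the measure is gas-phase electronic energy, from the complex of the two partners. The source of energies and geometries is a neural network potential named OrbMol v2.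

So how high is the climb? The calculation gives the step a barrier of 4.0 kcal/mol. And where does the step finish? It comes out with a -26.5 kcal/mol reaction energy, between the path's two minima. Just one starting arrangement and conformer of the partners was followed. The potential imitates ωB97M-V in def2-TZVPD.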